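I start from the drawing: `FC(F)(F)[C:7]#[N+:2][O-:1].C/[CH:3]=[N:6]/c1ccc(Cl)cc1>>C[C@@H:3]1[O:1][N:2]=[C:7](C(F)(F)F)[N:6]1c1ccc(Cl)cc1`. I read the groups. A trifluoromethyl group sits on C7. C7 is bonded to N2, and N2 is bonded to O1. N2 carries the formal plus charge and O1 the formal minus charge. In the other molecule, C3 and N6 share a double bond. C3 carries a methyl group and one hydrogen. N6 carries a phenyl ring with chlorine at the para position.

As drawn, from left to right, this step is a 1,3-dipolar cycloaddition of a nitrile oxide to an imine. Partner A is `[O-:1][N+:2]#[C:7]C(F)(F)F`, which bears O1, N2 and C7, and partner B is `C/[CH:3]=[N:6]/c1ccc(Cl)cc1`, which bears C3 and N6.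

Now I list the changes as drawn. Two bonds form: C7-N6 and O1-C3. N6-C3 drops to a single bond. C7-N2 is drawn triple on the left and double on the right. The product holds a ring of five atoms: O1, N2, C7, N6 and C3. All three groups stay where they are. C3 ends as a stereocentre.

I have one path and several open questions. I take the geometry of the saddle point next. How long are the two new contacts there? The optimised transition state has 1.94 Å for C7-N6 and 2.86 Å for O1-C3 at the transition state. The path ends with C7-N6 at 1.38 Å at the product end of the path and O1-C3 at 1.43 Å.

I want a measure of progress now. Bond orders are Wiberg bond orders in the IAO basis and charges are IAO charges, at B3LYP-D3(BJ)/def2-SVP. Which new bond has come further? At the transition state, C7-N6 is further along than O1-C3. The bond order of C7-N6 at the transition state, 0.36, is larger than that of O1-C3, 0.09. I put that on a scale: C7-N6 has covered 32% of the way to its product bond order at the transition state, and O1-C3 has covered 9% of the way to its product bond order.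

Where does the saddle point lie between the two ends? On average the two forming bonds stand at 21% of their change in bond order. This is an early transition state.

Next I follow the electrons. Which partner gives them? Partner B has given up 0.21 e of charge at the transition state, and partner A has taken up 0.21 e of charge at the transition state. I check N6 along the path and find -0.28 e on N6 at the reactant end of the path, then -0.18 e on N6 at the transition state.

I turn to energies. The level is ωB97X-D/def2-SVP//B3LYP-D3(BJ)/def2-SVP in the gas phase and the energies are given in electronic energy with zero-point energy, unless something else is named; a barrier is counted from the separated molecules. What does it cost to bend each partner into shape? The electronic distortion energy of partner B at B3LYP-D3(BJ)/def2-SVP in the gas phase, 0.9 kcal/mol, is smaller than that of partner A, 18.1 kcal/mol. Against that cost stands an electronic interaction energy of -16.7 kcal/mol between the two distorted partners at the transition state at B3LYP-D3(BJ)/def2-SVP in the gas phase.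

How high is the climb? The calculation gives a barrier of 5.7 kcal/mol in electronic energy with zero-point energy above the separated molecules at ωB97X-D/def2-SVP//B3LYP-D3(BJ)/def2-SVP in the gas phase. Where does the step end? It ends with a -45.1 kcal/mol reaction energy in electronic energy with zero-point energy between the separate, relaxed molecules of the two sides at ωB97X-D/def2-SVP//B3LYP-D3(BJ)/def2-SVP in the gas phase.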